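Which bonds have to change in `CO[Si:3]OC.COc1cccc([SiH3:1])c1>>COc1cccc([SiH2:1][SiH:3](OC)OC)c1`? Si3-Si1 is a new bond, Si3-H1 is a new bond, and Si1-H1 breaks. Two bonds form and one breaks, and H1 is the atom that changes partner. As drawn, Si3 starts out with two methoxy groups and nothing else, while Si1 carries three hydrogens, one of them H1, and the aryl ring, which has a methoxy group of its own. In the product, Si3 holds both methoxy groups, the former H1 and Si1. As drawn, from left to right, this step is an insertion of a silylene into the Si-H bond of a hydrosilane.

That much the drawing settles. It leaves open everything a careful reader has to ask of a quoted barrier. How high is the saddle point? Above what is that height counted? Does the figure stay put when the method changes on identical structures? Does a surrounding medium move it? And where does the path end?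

A height needs a convention before it means anything. What follows is electronic energy at ωB97M-V/def2-TZVP on geometries from B3LYP-D3(BJ)/def2-SVP in the gas phase, with each barrier counted from the separated molecules, wherever nothing else is named. On that footing the calculation finds a barrier that comes to 22.9 kcal/mol in electronic energy above the separated molecules at ωB97M-V/def2-TZVP//B3LYP-D3(BJ)/def2-SVP in the gas phase. What other starting point does the path offer? The two partners also meet in a complex, the minimum at the reactant end of the path. That same saddle point then carries a barrier that comes to 30.6 kcal/mol in electronic energy above the complex of the two partners at ωB97M-V/def2-TZVP//B3LYP-D3(BJ)/def2-SVP in the gas phase. How far apart do the two zeros lie on the method that produced the structures? Counted from the complex of the two partners the barrier in electronic energy at B3LYP-D3(BJ)/def2-SVP in the gas phase is 12.0 kcal/mol higher than counted from the separated molecules. One caution: in a basis of this size each partner borrows the other's basis functions once the two are close, which lowers the complex and the transition state by a few kcal/mol against the separated molecules (basis-set superposition).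

Now keep the structures and ask about the method alone. Level after level on the same structures (the saddle point and the minima on both sides, from B3LYP-D3(BJ)/def2-SVP), the barrier in electronic energy above the separated molecules in the gas phase reads 22.4 kcal/mol at B3LYP-D3(BJ)/def2-SVP, 17.4 kcal/mol at PBE0-D3(BJ)/def2-SVP, 16.3 kcal/mol at PBE0-D3(BJ)/def2-TZVP and 22.9 kcal/mol at ωB97M-V/def2-TZVP. What has to be known next is the shift of each reading against the method of the geometry. One comparison stays within the same basis set: from B3LYP-D3(BJ)/def2-SVP to PBE0-D3(BJ)/def2-SVP//B3LYP-D3(BJ)/def2-SVP the barrier, counted from the separated molecules, falls by 5.0 kcal/mol; both barriers are in electronic energy in the gas phase. The other changes both functional and basis set: from B3LYP-D3(BJ)/def2-SVP to PBE0-D3(BJ)/def2-TZVP//B3LYP-D3(BJ)/def2-SVP the barrier, counted from the separated molecules, falls by 6.1 kcal/mol; both barriers are in electronic energy in the gas phase.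

What of a surrounding continuum? Both partners are neutral as drawn, and the drawing says nothing further on this question, which leaves it to the calculation. For the first model, the barrier, counted from the separated molecules, moves by 0.7 kcal/mol on the way from the gas phase into a conductor-like polarizable continuum model of acetonitrile, at B3LYP-D3(BJ)/def2-SVP, in electronic energy: the two values count as about the same. The next comparison adds that the barrier, counted from the separated molecules, moves by 0.4 kcal/mol on the way from the gas phase into a conductor-like polarizable continuum model of toluene, at B3LYP-D3(BJ)/def2-SVP, in electronic energy: the two values count as about the same. The last one gives this: the barrier, counted from the separated molecules, moves by 0.9 kcal/mol on the way from the gas phase into the SMD (solvation model based on density) continuum model of toluene, at B3LYP-D3(BJ)/def2-SVP, in electronic energy: the two values count as about the same.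

What remains is the end of the path, the minimum that holds the new Si3-Si1 bond. The step has a reaction energy that comes to -16.9 kcal/mol in electronic energy between the minima at the two ends of the path at B3LYP-D3(BJ)/def2-SVP in the gas phase. The path shows a reaction energy that comes to -18.9 kcal/mol in electronic energy between the minima at the two ends of the path at ωB97M-V/def2-TZVP//B3LYP-D3(BJ)/def2-SVP in the gas phase.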